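Take the structures as drawn, and ask which groups sit on or next to the reacting atoms: `CO/[CH:4]=[CH:8]/[O:6][CH2:1][C:5]#[CH:9]>>CO[C@H:4]([CH:9]=[C:5]=[CH2:1])[CH:8]=[O:6]`. As drawn, from left to right, this step is a propargyl Claisen-type [3,3]-sigmatropic rearrangement to an allene.

Start with the reactant. What sits at its left end? A methoxy group, on C4, and C4 also bears one hydrogen. C4 is doubly bonded to C8, and C8 bears one hydrogen and O6, so the two oxygens stand on neighbouring carbons of one double bond, drawn trans to each other. What does O6 carry on its other side? The methylene carbon C1, with two hydrogens. C1 is bonded to C5, and C5 is triply bonded to C9, the end of the chain, which bears one hydrogen. The chain from C4 through C8, O6, C1 and C5 to C9 thus has six atoms, and its two ends, C4 and C9, are not bonded to each other in the reactant.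

Which bonds must change? One bond forms: C4-C9, between the carbon with the methoxy group and the end of the triple bond. One bond breaks: O6-C1, the link between the oxygen and the methylene carbon. The other four bonds of the chain change in order. C4-C8 drops to a single bond. C8-O6 rises to a double bond. C5-C9 drops to a double bond. C1-C5 rises to a double bond. At the saddle point the reacting atoms C1, C4, C5, C8, C9 and O6 form a ring of six atoms.

What is new in the product? C4 is now a stereocentre, drawn with one configuration, and bears a hydrogen, the methoxy group, C8 and C9. C8 and O6 make up an aldehyde group, with its hydrogen on C8. C9, C5 and C1 make up the allene, with one hydrogen on C9 and two on C1.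

In this class one molecule passes through the saddle point; level, geometries and harmonic frequencies: B3LYP-D3(BJ)/def2-SVP; an ideal gas, 298.15 K, 1 atm; barriers count from the reactant at its lowest located minimum. A Gibbs free energy of activation adds to the electronic barrier the changes in zero-point energy, thermal enthalpy and, times minus the temperature, entropy. The barrier goes from 23.7 kcal/mol in electronic energy to 23.3 kcal/mol in free energy: by -0.4 kcal/mol. In the 177 reactions counted for this class the median correction is -0.6 kcal/mol, four in five from -1.4 kcal/mol to +0.5 kcal/mol; here it lies inside that range. Taking 0.6 kcal/mol off the electronic barrier of each of these reactions gave the one in free energy to within 1.1 kcal/mol in at least four cases in five: the margin to keep. Here: 23.7 kcal/mol less 0.6 kcal/mol leaves 23.1 kcal/mol, against 23.3 kcal/mol computed: 0.2 kcal/mol apart, inside the margin.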